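`ClC(Cl)(Cl)[C:9](=[NH:7])[O:6][CH2:8]/[CH:2]=[CH:1]/c1ccc(Br)cc1`

In the imidate, C9 carries the trichloromethyl group, a double bond to the imine nitrogen N7 and a single bond to O6, and N7 carries one hydrogen. O6 is bonded to the methylene carbon C8, which stands next to the alkene carbon C2. C2 bears one hydrogen, and the other alkene carbon, C1, bears one hydrogen and a para-bromophenyl ring. The double bond between C2 and C1 is drawn trans. The reaction as drawn is `ClC(Cl)(Cl)[C:9](=[NH:7])[O:6][CH2:8]/[CH:2]=[CH:1]/c1ccc(Br)cc1>>ClC(Cl)(Cl)[C:9]([NH:7][C@H:1](c1ccc(Br)cc1)[CH:2]=[CH2:8])=[O:6]`. As drawn, from left to right, this step is a [3,3]-sigmatropic rearrangement of an allylic imidate to an amide (the Overman type).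

The reacting atoms make up a chain of six in the reactant: N7, C9, O6, C8, C2 and C1. Its two ends, N7 and C1, are five bonds apart. The aryl ring with its bromine and the trichloromethyl group stand outside this chain, and none of their own bonds changes. One bond forms and one breaks. N7-C1 forms, joining the nitrogen to the aryl-bearing carbon. O6-C8 breaks, detaching the oxygen from the methylene carbon. The four bonds between these two sites change their order: C9-O6 rises to a double bond, N7-C9 drops to a single bond, C8-C2 rises to a double bond, and C2-C1 drops to a single bond. At the saddle point the six reacting atoms form a ring, a chair. New in the product is the amide unit, in which C9 bears the carbonyl oxygen O6 and N7 bears C1. C1 is now a stereocentre, drawn as one enantiomer, and holds N7, the aryl ring, one hydrogen and a vinyl group made of C2 and the terminal methylene carbon C8.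

Barriers from the reactant at its lowest located minimum, in electronic energy, in the gas phase, on geometries optimised at B3LYP-D3(BJ)/def2-SVP. Between B3LYP-D3(BJ)/def2-SVP and ωB97M-V/def2-TZVP this step's barrier moves by +5.6 kcal/mol: from 29.5 kcal/mol to 35.1 kcal/mol. Over 122 steps of the class, computed alike, that change has a median of +5.6 kcal/mol; its middle eight tenths run from +4.3 kcal/mol to +6.9 kcal/mol: this step lies inside that span. A next step of this class computed alike: its barrier at B3LYP-D3(BJ)/def2-SVP plus the class's median, give or take 1.3 kcal/mol, is what to expect at ωB97M-V/def2-TZVP: it held in eight of ten or more of these steps. On this step itself 29.5 kcal/mol with the median added gives 35.1 kcal/mol, 0.0 kcal/mol from the 35.1 kcal/mol at ωB97M-V/def2-TZVP: within that allowance; taken as it is, the barrier at B3LYP-D3(BJ)/def2-SVP misses that at ωB97M-V/def2-TZVP by 5.6 kcal/mol; this step is itself among the 122 steps counted.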